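`Fc1cc(F)cc([C:5]([CH2:7][O:9][CH:4]=[CH2:3])=[CH2:2])c1`

The ring in which the bonds change has six atoms: C2, C5, C7, O9, C4 and C3, and at the transition state it has a chair shape. Walk round it in the starting material and five of the links are already bonds: C2 to C5, C5 to C7, C7 to O9, O9 to C4, and C4 to C3. The sixth link, between C3 and C2, is the one still missing.

The starting material is `C=COCC(=C)c1cc(F)cc(F)c1`, labelled `Fc1cc(F)cc([C:5]([CH2:7][O:9][CH:4]=[CH2:3])=[CH2:2])c1`. It is an ether, and O9 holds two carbon arms. One arm is a vinyl group: C4, with one hydrogen, is bonded to O9 and double-bonded to the terminal methylene C3. The other arm is the methylene C7, which leads to C5. C5 carries two further groups: the terminal methylene C2, joined by a double bond, and a difluorophenyl ring whose two fluorines stand meta to the ring carbon attached to C5. That aryl ring is the one substituent on the six reacting atoms.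

In one step, C3-C2 forms, joining the two terminal methylenes, and O9-C7 breaks. C4-O9 rises to a double bond and C7-C5 rises to a double bond, while C3-C4 drops to a single bond and C5-C2 drops to a single bond.

The product is `C=C(CCC=O)c1cc(F)cc(F)c1`, labelled `Fc1cc(F)cc([C:5](=[CH2:7])[CH2:2][CH2:3][CH:4]=[O:9])c1`. It is an aldehyde: C4 keeps its hydrogen and now carries O9 as the carbonyl oxygen. The methylenes C3 and C2 form a two-carbon chain from C4 to C5. C7 is now the terminal methylene on C5, and the aryl ring stays on C5 with both fluorines in place.

For this reaction's class there is a card, counted over 55 reactions that we computed ourselves; as drawn, each is a Claisen-type [3,3]-sigmatropic rearrangement of an allyl vinyl or allyl aryl ether, sulfide or amine, and each has a path that joins its two ends; all of them are computed here along the path that passes through a chair-shaped saddle point, and start from a 5-substituted allyl vinyl ether. Energies are electronic energies at ωB97M-V/def2-TZVP//B3LYP-D3(BJ)/def2-SVP in the gas phase; a barrier counts from the minimum at the reactant end of the path. On the card the middle eight tenths of the barriers run from 26.8 kcal/mol to 32.8 kcal/mol, around a median of 30.3 kcal/mol. As an estimate for a member left out, the median of the others has a mean absolute error of 1.9 kcal/mol; for 62% of the members it lies within two kcal/mol. This reaction's own estimate, made without it, is 30.3 kcal/mol. Its calculated barrier is 30.5 kcal/mol. This barrier lies inside the span in which eight of ten of the card's barriers lie. The estimate came out 0.2 kcal/mol too low, a miss smaller than the card's mean error of 1.9 kcal/mol. At the saddle point, C3-C2 measures 2.24 Å to 2.38 Å in eight of ten of the card's reactions, 2.33 Å by the card's estimate and 2.28 Å in the calculation; O9-C7 measures 1.82 Å to 1.93 Å in eight of ten of the card's reactions, 1.90 Å by the card's estimate and 1.86 Å in the calculation. As judged by how far its bonds have changed, the saddle point is central.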